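Look first at what sits on the reacting atoms. The diene is `CC[C:2]1=[CH:8][CH:6]=[CH:4]C1`: in this five-membered ring C2 carries an ethyl group and no hydrogen, while C4, C6 and C8 each carry one hydrogen. C2 and C4 are the two ends of the diene, and a ring methylene links them. The other partner is the aldehyde `c1coc(C[CH:5]=[O:1])n1`: C5 is the carbonyl carbon with O1 as its oxygen, and a methylene group joins C5 to an oxazole ring.

The fork is which end of the diene meets which end of the carbonyl. The endo meta path is drawn as `CC[C:2]1=[CH:8][CH:6]=[CH:4]C1.c1coc(C[CH:5]=[O:1])n1>>CC[C@@:2]12C[C@@H:4]([CH:6]=[CH:8]1)[C@@H:5](Cc1ncco1)[O:1]2`, where C4-C5 forms and C2-O1 forms. The endo ortho path is drawn as `CC[C:2]1=[CH:8][CH:6]=[CH:4]C1.c1coc(C[CH:5]=[O:1])n1>>CC[C@@:2]12C[C@@H:4]([CH:6]=[CH:8]1)[O:1][C@H:5]2Cc1ncco1`, where C2-C5 forms and C4-O1 forms. Each of these pairings also has an exo path, with the same new bonds, and that makes four paths from one pair of starting molecules. On all four, C4-C6, C8-C2 and C5-O1 each drop to a single bond, and C6-C8 rises to a double bond.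

The forecaster reasoned that the ethyl group on C2 would push electron density toward C4, and it expected that C4 would bond to the electrophilic carbonyl carbon C5. It argued that the ortho paths would tie the ethyl-bearing C2 directly to the substituted C5, and it thought that the small oxygen would suit C2 instead. It expected that both meta paths would lie below both ortho paths. Within the meta pair the forecaster expected that the endo path would lie below the exo path, because the flat oxazole ring would rest against the diene. Within the ortho pair the forecaster expected that the exo path would lie below the endo path, because the endo arrangement would press the side chain against the ethyl group.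

Energies are given in electronic energy at ωB97M-V/def2-TZVP//B3LYP-D3(BJ)/def2-SVP in the gas phase and a barrier is counted from the separated molecules, unless something else is named. The blind forecast that the barriers would rise in the order the endo meta path, the exo meta path, the exo ortho path and the endo ortho path does not hold: in rising order of the barrier in electronic energy above the separated molecules at ωB97M-V/def2-TZVP//B3LYP-D3(BJ)/def2-SVP in the gas phase: the endo meta path, 13.6 kcal/mol; the endo ortho path, 16.1 kcal/mol, and the exo meta path, 16.1 kcal/mol, about the same; the exo ortho path, 20.3 kcal/mol.

The endo meta path is favoured over the endo ortho path, of the paths computed. In numbers, the barrier in electronic energy above the separated molecules at ωB97M-V/def2-TZVP//B3LYP-D3(BJ)/def2-SVP in the gas phase of the endo meta path lies 2.5 kcal/mol below that of the endo ortho path. Beside the exo meta path, the barrier in electronic energy above the separated molecules at ωB97M-V/def2-TZVP//B3LYP-D3(BJ)/def2-SVP in the gas phase of the endo meta path lies 2.5 kcal/mol below that of the exo meta path. And beside the exo ortho path, the barrier in electronic energy above the separated molecules at ωB97M-V/def2-TZVP//B3LYP-D3(BJ)/def2-SVP in the gas phase of the endo meta path lies 6.7 kcal/mol below that of the exo ortho path.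

How far have the new bonds come when each path reaches its transition state? By bond order is meant the Wiberg bond order in the IAO basis, at B3LYP-D3(BJ)/def2-SVP. C4-C5 has covered 55% of the way to its product bond order at the transition state of the endo meta path, and C2-O1 has covered 32% of the way to its product bond order. At the transition state of the endo meta path, C2-O1 is less advanced than C4-C5. The exo meta path makes the same two bonds: C4-C5 has covered 55% of the way to its product bond order at the transition state of the exo meta path, and C2-O1 has covered 31% of the way to its product bond order. C4-C5 is further along than C2-O1 at the transition state of the exo meta path. On the ortho side the new bonds are C2-C5 and C4-O1. C2-C5 has covered 54% of the way to its product bond order at the transition state of the endo ortho path, and C4-O1 has covered 39% of the way to its product bond order. C2-C5 has covered 54% of the way to its product bond order at the transition state of the exo ortho path, and C4-O1 has covered 38% of the way to its product bond order.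

How evenly do the two bonds form across the four paths? In rising order of the synchronicity at the transition state: the exo meta path, 0.73, and the endo meta path, 0.74, about the same; the exo ortho path, 0.83, and the endo ortho path, 0.84, about the same. Where does each transition state sit along its path? The transition state is central in all four paths.

Now the same four paths at B3LYP-D3(BJ)/def2-SVP. The endo meta path has a 9.9 kcal/mol barrier in electronic energy above the separated molecules at B3LYP-D3(BJ)/def2-SVP in the gas phase on the endo meta path. The exo meta path shows a 12.3 kcal/mol barrier in electronic energy above the separated molecules at B3LYP-D3(BJ)/def2-SVP in the gas phase on the exo meta path. For the endo ortho path there is a 12.8 kcal/mol barrier in electronic energy above the separated molecules at B3LYP-D3(BJ)/def2-SVP in the gas phase on the endo ortho path. The exo ortho path comes to a 16.1 kcal/mol barrier in electronic energy above the separated molecules at B3LYP-D3(BJ)/def2-SVP in the gas phase on the exo ortho path.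

Last come the products. The endo meta path ends in `CC[C@]12C=C[C@H](C1)[C@@H](Cc1ncco1)O2`, and the endo ortho path ends in `CC[C@]12C=C[C@H](C1)O[C@H]2Cc1ncco1`. In rising order of the reaction energy in electronic energy between the separate, relaxed molecules of the two sides at ωB97M-V/def2-TZVP//B3LYP-D3(BJ)/def2-SVP in the gas phase: the endo meta path, -16.7 kcal/mol, and the exo meta path, -16.3 kcal/mol, about the same; the endo ortho path, -14.7 kcal/mol; the exo ortho path, -13.5 kcal/mol. Does the reaction energy go along with the barrier here? Among the four paths, in every pair that differs in both, the lower barrier in electronic energy above the separated molecules at ωB97M-V/def2-TZVP//B3LYP-D3(BJ)/def2-SVP in the gas phase goes with the lower reaction energy between the separate, relaxed molecules of the two sides; in one further pair the barrier differs though the reaction energy does not.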